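`CS[C:8](=[S:4])[O:1][CH2:3][CH2:6]c1ccc(Br)cc1`

On a first look at the structures, the forecaster thought of the sulfur S4 and the hydrogen H6 as a pair. The step as drawn is `CS[C:8](=[S:4])[O:1][CH2:3][CH2:6]c1ccc(Br)cc1>>CS[C:8]([SH:4])=[O:1].Brc1ccc([CH:6]=[CH2:3])cc1`. As drawn, from left to right, this step is a Chugaev elimination. On the left stands one molecule: C8 carries a methylthio group, the doubly bonded sulfur S4 and the oxygen O1, and O1 leads through C3 to C6, which bears the bromophenyl ring and H6. On the right stand two molecules, one holding C8 with S4, H6 and O1, the other holding C3 and C6 with the ring. As drawn, H6-S4 forms, while H6-C6 and C3-O1 break. C6-C3 rises to a double bond, O1-C8 rises to a double bond, and C8-S4 drops to a single bond.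

The forecaster pictured S4 reaching over to take H6 from C6 as C3-O1 broke, through one cyclic transition state of six atoms. It reasoned that no charged intermediates would be involved. The barrier would then depend on how well the six atoms could align and how readily H6 could move. The forecaster argued that a soft and polarizable sulfur would make a good acceptor for the hydrogen. It reasoned that the ring on C6 would conjugate with the developing double bond, and that this would ease the barrier. The bromine was thought to be a remote and minor help. The methylthio group was thought to play little direct role. The forecaster concluded that the barrier should lie somewhat beneath the range of simple analogues. The forecaster expected the hydrogen to stand roughly midway in its transfer. It expected C3-O1 to be substantially but incompletely broken. It reasoned that stabilisation by the ring would let this cleavage trail slightly behind the motion of the hydrogen. The forecaster judged the geometry intermediate between reactant and products. It concluded that the transition state would be central.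

In the calculation the saddle point has a single imaginary frequency of 715i cm-1, and the path has a single stage. At this saddle point the reacting atoms H6, C6, C3, O1, C8 and S4 form a ring of six atoms, with an angle H6-C6-C3-O1 of 9° at the transition state. As for the vibration, of the stretching of the three forming and breaking bonds in the imaginary mode, H6-S4 makes up 49%, of the stretching of the three forming and breaking bonds in the imaginary mode, H6-C6 makes up 43%, and of the stretching of the three forming and breaking bonds in the imaginary mode, C3-O1 makes up 8%.

The carbon-hydrogen bond sets out with an H6-C6 distance of 1.10 Å at the reactant end of the path, and the saddle point has an H6-C6 distance of 1.27 Å at the transition state. The forecast of 1.40 Å for H6-C6 is 0.13 Å longer than the calculated value. On the sulfur side, the saddle point shows an H6-S4 distance of 1.77 Å, and the path ends with an H6-S4 distance of 1.35 Å at the product end of the path. Next comes the bond to oxygen: the path opens with a C3-O1 distance of 1.44 Å at the reactant end of the path, and the saddle point has a C3-O1 distance of 2.00 Å at the transition state. Here the forecast of 2.05 Å for C3-O1 is 0.05 Å longer than the calculated value and counts as a hit.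

For the bonding at that point, by bond order is meant the Wiberg bond order in the IAO basis, by charge the IAO charge, at B3LYP-D3(BJ)/def2-SVP. The bonds that form and break stand with a bond order of 0.54 for H6-C6 at the transition state, a bond order of 0.37 for C3-O1 and a bond order of 0.36 for H6-S4. Around the rest of the ring stand a bond order of 1.31 for C6-C3, a bond order of 1.48 for O1-C8 and a bond order of 1.30 for C8-S4. The oxygen O1 carries -0.30 e on O1 at the reactant end of the path and then -0.41 e on O1 at the transition state. The sulfur S4 carries -0.20 e on S4 at the reactant end of the path and then -0.16 e on S4 at the transition state. In terms of progress, C3-O1 stands at 59% of its change in bond order. H6-C6 stands at 43% of its change in bond order, and H6-S4 stands at 37% of its change in bond order. C3-O1 is further along than H6-C6 at the transition state, and at the transition state, H6-S4 is less advanced than C3-O1. The forecast that the cleavage of C3-O1 would trail slightly behind the motion of the hydrogen does not hold. The three forming and breaking bonds have made 46% of their change in bond order on average at the transition state. The blind forecast that the transition state would be central holds: the transition state is central.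

The energies of the step come next. From here on, unless the sentence names something else, read every energy as electronic energy with zero-point energy at ωB97M-V/def2-TZVP on geometries from B3LYP-D3(BJ)/def2-SVP in the gas phase and every barrier as measured from the reactant at its lowest located minimum. The step as a whole carries a 5.9 kcal/mol reaction energy in electronic energy with zero-point energy between the separate, relaxed molecules of the two sides at ωB97M-V/def2-TZVP//B3LYP-D3(BJ)/def2-SVP in the gas phase. Continuum models of the medium come in at this point. At B3LYP-D3(BJ)/def2-SVP, in electronic energy, a conductor-like polarizable continuum model of toluene in place of the gas phase moves the barrier, counted from the reactant at its lowest located minimum, by 0.8 kcal/mol: the two values count as about the same. At B3LYP-D3(BJ)/def2-SVP, in electronic energy, the SMD (solvation model based on density) continuum model of toluene in place of the gas phase moves the barrier, counted from the reactant at its lowest located minimum, by 0.3 kcal/mol: the two values count as about the same. At B3LYP-D3(BJ)/def2-SVP, in electronic energy, a conductor-like polarizable continuum model of acetonitrile in place of the gas phase lowers the barrier, counted from the reactant at its lowest located minimum, by 1.5 kcal/mol. At B3LYP-D3(BJ)/def2-SVP, in electronic energy, the SMD (solvation model based on density) continuum model of acetonitrile in place of the gas phase lowers the barrier, counted from the reactant at its lowest located minimum, by 1.2 kcal/mol. The remaining question is the height of the barrier itself across the functionals and basis sets. On the geometries optimised at B3LYP-D3(BJ)/def2-SVP, the saddle point's and those of the minima on both sides, the barrier in electronic energy with zero-point energy above the reactant at its lowest located minimum in the gas phase comes to 32.7 kcal/mol at B3LYP-D3(BJ)/def2-SVP, 31.5 kcal/mol at B3LYP-D3(BJ)/def2-TZVP, 35.1 kcal/mol at PBE0-D3(BJ)/def2-SVP, 34.2 kcal/mol at PBE0-D3(BJ)/def2-TZVP and 38.7 kcal/mol at ωB97M-V/def2-TZVP. The blind forecast of 33.0 kcal/mol for the barrier in electronic energy with zero-point energy above the reactant at its lowest located minimum at ωB97M-V/def2-TZVP//B3LYP-D3(BJ)/def2-SVP in the gas phase lies 5.7 kcal/mol under the calculated value.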